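Start with what sits at the reacting atoms, as drawn in `CC(=O)c1ccc([C@H:6]2[CH:3]=[CH:4][CH2:7][O:8][S@:5]2=O)cc1>>CC(=O)c1ccc(/[CH:6]=[CH:3]/[CH:4]=[CH2:7])cc1.O=[S:5]=[O:8]`. C6 carries one hydrogen and a phenyl ring with an acetyl group para to the point of attachment, and S5, its neighbour in the ring, carries an exocyclic oxygen. The step drawn here, read from left to right, is a retro-hetero-Diels-Alder loss of sulfur dioxide from a sultine to a diene.

The sultine `CC(=O)c1ccc([C@H:6]2[CH:3]=[CH:4][CH2:7][O:8][S@:5]2=O)cc1` has one six-membered heterocyclic ring, and going round it the atoms are C6, C3, C4, C7, O8 and S5. C3 and C4 each carry one hydrogen and share the ring double bond. C7 is a methylene carbon between C4 and O8, and O8 links C7 to the ring sulfur. C6 and S5 are both drawn as stereocentres. The acetyl group and the aromatic ring are drawn alike on both sides of the arrow, and they stand outside the list of changing bonds.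

Two bonds break: C6-S5 and C7-O8. The ring is cut in two places, which separates the four-carbon stretch C6, C3, C4, C7 from the S5-O8 unit. C6-C3 rises to a double bond, C4-C7 rises to a double bond, and C3-C4 drops to a single bond. O8-S5 rises to a double bond, and the sulfur leaves bearing two oxygens as `O=S=O`. The diene `[CH2:7]=[CH:4]/[CH:3]=[CH:6]/c1ccc(C(C)=O)cc1` ends in a methylene group at C7, and the aryl group on C6 is drawn trans across the new C6-C3 double bond. At the saddle point the reacting atoms form a ring of six atoms, and the shape is endo.

Geometries from B3LYP-D3(BJ)/def2-SVP; on them electronic energies in the gas phase, barriers from the reactant at its lowest located minimum. Between B3LYP/def2-SVP and B3LYP-D3(BJ)/def2-SVP this step's barrier moves by +0.2 kcal/mol: from 17.9 kcal/mol to 18.1 kcal/mol. In its class, 82 steps computed alike, the same change comes to -0.5 kcal/mol in the median and to between -2.0 kcal/mol and +0.2 kcal/mol in eight of ten: this step lies at the upper edge of that span. The class's median move, -0.5 kcal/mol, is small: what counts on a next step of this class computed alike is the allowance: the barrier at B3LYP/def2-SVP with the median added came within 1.5 kcal/mol of the barrier at B3LYP-D3(BJ)/def2-SVP in eight of ten or more of these steps. On this step itself 17.9 kcal/mol with the median added gives 17.4 kcal/mol, 0.7 kcal/mol from the 18.1 kcal/mol at B3LYP-D3(BJ)/def2-SVP: within that allowance; with nothing added the two barriers lie 0.2 kcal/mol apart; this step is itself among the 82 steps counted.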